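`C1CC1/[CH:9]=[S+:6]/[O-:5].CC(=O)[C:7]#[CH:2]`

What happens between the atoms when this sulfine meets this alkyne, and how high is the barrier of the step?

The ring of atoms in which the bonds change has five members at the saddle point: C9, S6 and O5 from one molecule, C7 and C2 from the other. Those atoms carry their labels in the reaction as drawn: `C1CC1/[CH:9]=[S+:6]/[O-:5].CC(=O)[C:7]#[CH:2]>>CC(=O)[C:7]1=[CH:2][C@@H:9](C2CC2)[S:6][O:5]1`.

As drawn, from left to right, this step is a 1,3-dipolar cycloaddition of a sulfine (a thiocarbonyl oxide) to an alkyne.

Take the sulfine, `[O-:5]/[S+:6]=[CH:9]/C1CC1`, with its chain of C9, S6 and O5. C9 is doubly bonded to S6. S6 carries a formal positive charge, and O5, singly bonded to S6, carries a formal negative charge. C9 also bears one hydrogen and a cyclopropyl group, a three-membered carbon ring. None of the bonds of that group changes in the drawing.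

Now the alkyne, `[CH:2]#[C:7]C(C)=O`. C7 and C2 are joined by a triple bond. C2 is the terminal carbon and bears one hydrogen, while C7 bears an acetyl group, whose carbonyl stands unchanged on both sides of the drawing.

C9 and O5 are the two ends of the sulfine's chain, and each of them pairs with one alkyne carbon. The carbon end, C9, goes with the hydrogen-bearing C2, and the oxygen end, O5, goes with the acetyl-bearing C7. Two bonds form: C9-C2 and O5-C7. C9-S6 drops to a single bond, and the triple bond C2-C7 becomes a double bond.

The product, `CC(=O)[C:7]1=[CH:2][C@@H:9](C2CC2)[S:6][O:5]1`, has a new ring in which S6 and O5 are neighbours and C2-C7 is the double bond. C9 is now a stereocentre bearing hydrogen, the cyclopropyl group, S6 and C2, C7 bears O5 beside its acetyl group, and neither S6 nor O5 carries a formal charge.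

B3LYP-D3(BJ)/def2-SVP for energies, geometries and harmonic frequencies alike, ideal gases at 298.15 K and 1 atm each; in this class two molecules meet at the saddle point, and barriers count from the separated molecules. From electronic to Gibbs free energy a barrier adds three changes: zero-point energy, thermal enthalpy, and entropy times minus the temperature. 6.9 kcal/mol in electronic energy, 20.3 kcal/mol in free energy: a correction of +13.4 kcal/mol. By itself the entropy term is +12.8 kcal/mol: two molecules that moved freely are one unit at the saddle point, and that motion is now vibration. In the 615 reactions counted for this class the median correction is +13.8 kcal/mol, four in five from +12.6 kcal/mol to +15.3 kcal/mol; here it lies inside that range. Adding 13.8 kcal/mol to the electronic barrier of each of these reactions gave the one in free energy to within 1.5 kcal/mol in at least four cases in five: the margin to keep. This reaction's own sum, 20.7 kcal/mol, misses the computed 20.3 kcal/mol by 0.4 kcal/mol: inside the margin. A basis as small as def2-SVP describes oxidised sulfur poorly. With the geometries unchanged, a better level, ωB97M-V/def2-TZVP, gives this step an electronic barrier of 17.5 kcal/mol.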